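A: Start from `OC[c:1]1c[cH:12][cH:8][cH:2][c:11]1[O:7][CH2:10][CH:9]=[CH2:3]`. The benzene ring carries an allyloxy group on C11 and a hydroxymethyl group on the neighbouring C1. The other neighbour of C11, C2, bears only a hydrogen. The allyl chain runs O7, C10, C9, C3, with the terminal methylene at C3.

B: And the product?

A: `OC[C:1]1=C[CH:12]=[CH:8][C@@H:2]([CH2:3][CH:9]=[CH2:10])[C:11]1=[O:7]`. C2-C3 forms and O7-C10 breaks. C11-O7 rises to a double bond, which gives a ring ketone, and C2 now holds the allyl group and its hydrogen as a stereocentre. In the chain, C10-C9 rises to a double bond and C9-C3 drops to a single bond, so the allyl group arrives turned end for end.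

B: Which atoms make up the ring at the saddle point?

A: C2, C3, C9, C10, O7 and C11, six of the nine labelled atoms, in a chair. C1, C8 and C12 stand outside that ring, and a bond that changes lies out there too. The geometry of the saddle point and of the minima on both sides was optimised at B3LYP-D3(BJ)/def2-SVP in the gas phase.

B: The hydroxymethyl group on C1 changes none of its own bonds, then. How high is the barrier at the geometry's own level, and what do the other levels give as single points on the same structures?

A: A word on convention: what follows is electronic energy at B3LYP-D3(BJ)/def2-SVP in the gas phase wherever nothing else is named, with each barrier counted from the reactant at its lowest located minimum. With that settled, the barrier in electronic energy above the reactant at its lowest located minimum in the gas phase, always with the saddle point and the minima on both sides as optimised at B3LYP-D3(BJ)/def2-SVP, comes to 30.8 kcal/mol at B3LYP-D3(BJ)/def2-SVP, 28.2 kcal/mol at B3LYP-D3(BJ)/6-31G(d) and 39.6 kcal/mol at M06-2X/def2-TZVP.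

B: And the energy of the dienone against the ether?

A: The geometry's own level yields a reaction energy of 9.5 kcal/mol in electronic energy between the separate, relaxed molecules of the two sides at B3LYP-D3(BJ)/def2-SVP in the gas phase. With the other basis set there is a reaction energy of 7.7 kcal/mol in electronic energy between the separate, relaxed molecules of the two sides at B3LYP-D3(BJ)/6-31G(d)//B3LYP-D3(BJ)/def2-SVP in the gas phase. The third level has a reaction energy of 10.7 kcal/mol in electronic energy between the separate, relaxed molecules of the two sides at M06-2X/def2-TZVP//B3LYP-D3(BJ)/def2-SVP in the gas phase.

B: Now the barrier shifts against the geometry's own level, in the same order.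

A: For this saddle point, going from B3LYP-D3(BJ)/def2-SVP to B3LYP-D3(BJ)/6-31G(d)//B3LYP-D3(BJ)/def2-SVP, in electronic energy in the gas phase, lowers the barrier, counted from the reactant at its lowest located minimum, by 2.5 kcal/mol.

B: And the third level?

A: There, going from B3LYP-D3(BJ)/def2-SVP to M06-2X/def2-TZVP//B3LYP-D3(BJ)/def2-SVP, in electronic energy in the gas phase, raises the barrier, counted from the reactant at its lowest located minimum, by 8.9 kcal/mol.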